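Question: for the step `C[C:6]#[N+:4][CH2-:3].C[C:2](C)=[CH:7]C1CC1>>C[C:6]1=[N:4][CH2:3][C:2](C)(C)[C@@H:7]1C1CC1`, what number is "the barrier"?

In `[CH2-:3][N+:4]#[C:6]C` a methyl group sits on C6, which is triply bonded to N4; N4 is joined to the methylene end C3, and the drawing puts a formal positive charge on N4 and a formal negative charge on C3. In `C[C:2](C)=[CH:7]C1CC1` C2 carries two methyl groups and is double-bonded to C7, which bears one hydrogen and a cyclopropyl group. The new bonds are C6-C7 and C3-C2, and C7-C2 drops to a single bond and C6-N4 to a double bond. The drawn product holds a five-membered ring containing one nitrogen atom, with the two methyl groups on one ring carbon and the cyclopropyl group on its neighbour. As drawn, from left to right, this step is a 1,3-dipolar cycloaddition of a nitrile ylide to an alkene.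

How high does the saddle point stand above the separated molecules, and how far does that figure move from one kind of energy to the next and from one level of theory to another? Unless something else is named, barriers are counted from the separated molecules and given in electronic energy, in the gas phase, at ωB97M-V/def2-TZVP//B3LYP-D3(BJ)/def2-SVP. The calculation gives the step a 10.6 kcal/mol barrier at ωB97M-V/def2-TZVP//B3LYP-D3(BJ)/def2-SVP in the gas phase, in electronic energy, above the separated molecules.

Counting the zero-point energy yields an 11.5 kcal/mol barrier at ωB97M-V/def2-TZVP//B3LYP-D3(BJ)/def2-SVP in the gas phase, in electronic energy with zero-point energy, above the separated molecules. The enthalpy of activation is the enthalpy of the saddle point minus that of the separated molecules, with zero-point energy, thermal energy and the pressure-volume term included. In enthalpy the step shows an 11.0 kcal/mol barrier at ωB97M-V/def2-TZVP//B3LYP-D3(BJ)/def2-SVP in the gas phase, in enthalpy, above the separated molecules. Free energy with harmonic vibrations brings a 24.0 kcal/mol barrier at ωB97M-V/def2-TZVP//B3LYP-D3(BJ)/def2-SVP in the gas phase, in free energy (harmonic, 1 atm), above the separated molecules. With the low modes treated after Grimme, the step shows a 24.4 kcal/mol barrier at ωB97M-V/def2-TZVP//B3LYP-D3(BJ)/def2-SVP in the gas phase, in free energy (low modes after Grimme, 1 atm), above the separated molecules. Passing to the other standard state yields a 22.1 kcal/mol barrier at ωB97M-V/def2-TZVP//B3LYP-D3(BJ)/def2-SVP in the gas phase, in free energy (harmonic, 1 M), above the separated molecules. With the low modes treated after Grimme at that standard state, the figure is a 22.5 kcal/mol barrier at ωB97M-V/def2-TZVP//B3LYP-D3(BJ)/def2-SVP in the gas phase, in free energy (low modes after Grimme, 1 M), above the separated molecules.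

What happens when the geometries stay and the method changes? With the saddle point and the minima on both sides kept as optimised at B3LYP-D3(BJ)/def2-SVP, the barrier in electronic energy above the separated molecules in the gas phase comes to 7.6 kcal/mol at B3LYP-D3(BJ)/def2-SVP, 9.9 kcal/mol at B3LYP-D3(BJ)/def2-TZVP, 11.2 kcal/mol at M06-2X/def2-TZVP, 6.9 kcal/mol at PBE0-D3(BJ)/def2-SVP and 10.6 kcal/mol at ωB97M-V/def2-TZVP. Each of the other levels can be set against the one that supplied the geometries. Beside that reference, from B3LYP-D3(BJ)/def2-SVP to B3LYP-D3(BJ)/def2-TZVP//B3LYP-D3(BJ)/def2-SVP the barrier, counted from the separated molecules, rises by 2.3 kcal/mol; both barriers are in electronic energy in the gas phase. Next, from B3LYP-D3(BJ)/def2-SVP to M06-2X/def2-TZVP//B3LYP-D3(BJ)/def2-SVP the barrier, counted from the separated molecules, rises by 3.6 kcal/mol; both barriers are in electronic energy in the gas phase. Last, from B3LYP-D3(BJ)/def2-SVP to PBE0-D3(BJ)/def2-SVP//B3LYP-D3(BJ)/def2-SVP the barrier, counted from the separated molecules, moves by 0.7 kcal/mol: the two values count as about the same; both barriers are in electronic energy in the gas phase.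

The step ends with a reaction energy of -63.6 kcal/mol at B3LYP-D3(BJ)/def2-SVP in the gas phase, in electronic energy, between the minima at the two ends of the path. The path closes with a reaction energy of -72.8 kcal/mol at ωB97M-V/def2-TZVP//B3LYP-D3(BJ)/def2-SVP in the gas phase, in electronic energy, between the minima at the two ends of the path.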